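Read from the structures as drawn, the step is `N#C[C:5]1=[CH:10]CCCC1.C[C:8](=[O:4])[O:3][OH:7]>>N#C[C@:5]12CCCC[C@H:10]1[O:7]2.C[C:8]([OH:4])=[O:3]`. As drawn, from left to right, this step is an epoxidation of an alkene by a peracid (the Prilezhaev reaction).

The alkene, `N#C[C:5]1=[CH:10]CCCC1`, is a six-membered carbocycle with one double bond in the ring, between C5 and C10. C5 carries the cyano group and is joined to a ring methylene group; it has no hydrogen. C10 carries one hydrogen and is joined to a ring methylene group at its other side. Four methylene groups complete the ring, and none of them takes part in a bond change as drawn.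

The oxidant, `C[C:8](=[O:4])[O:3][OH:7]`, is peracetic acid. C8 carries a methyl group, a double bond to O4 and a single bond to O3. O3 is linked to O7, and O7 bears H7.

O7 is the oxygen that passes to the alkene: C5-O7 forms, C10-O7 forms, and O7-O3 breaks. H7 passes from O7 to the carbonyl oxygen of the peracid, so O7-H7 breaks and H7-O4 forms. Inside the peracid fragment, C8-O4 drops to a single bond and O3-C8 rises to a double bond. In the alkene, C5-C10 drops to a single bond.

New in `N#C[C@:5]12CCCC[C@H:10]1[O:7]2` is a three-membered ring of C5, C10 and O7, fused to the carbocycle along C5-C10. C5 now bears O7, the cyano group and two ring carbons; C10 bears O7, its hydrogen and two ring carbons. The peracid leaves as acetic acid, `C[C:8](=[O:3])[OH:4]`, with O3 as its carbonyl oxygen and O4 as its hydroxyl oxygen.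

Geometries from B3LYP-D3(BJ)/def2-SVP; on them electronic energies in the gas phase, barriers from the separated molecules. 13.4 kcal/mol at B3LYP-D3(BJ)/def2-SVP, 15.9 kcal/mol at B3LYP-D3(BJ)/def2-TZVP: this step's barrier moves by +2.5 kcal/mol between the two. Among the 176 steps of its class computed alike the median move is +1.9 kcal/mol; between +0.8 kcal/mol and +3.0 kcal/mol lie eight of ten: this step lies inside that span. What to allow for on a next step of this class computed alike: 1.1 kcal/mol around the barrier at B3LYP-D3(BJ)/def2-SVP with the class's median added, as in eight of ten or more of these steps. This step's own sum, 15.3 kcal/mol, misses its barrier at B3LYP-D3(BJ)/def2-TZVP by 0.6 kcal/mol: within the allowance; with nothing added the two barriers lie 2.5 kcal/mol apart; this step is itself among the 176 steps counted.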